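Two bonds have to break in `CN(C)C(=O)[C@@:8]1(C(F)(F)F)[CH2:5][C:6](=O)[O:7]1>>CN(C)C(=O)[C:8](C(F)(F)F)=[O:7].O=[C:6]=[CH2:5]`, C5-C8 and O7-C6, and no new bond forms between atoms that were apart. Start with the ring in the starting material. It has four members, C8, C5, C6 and O7 in that order around it, and the compound is a beta-lactone. C6 is the carbonyl carbon of the ring ester, O7 is the ring oxygen, and C5 is a plain methylene between C6 and C8. C8 is a stereocentre with four different partners: O7, C5, a trifluoromethyl group and a dimethylamide group.

Now cut the ring at the two bonds named above. That divides the four ring atoms into two pairs: C8 stays with O7, and C5 stays with C6. Each pair has to make up for its lost bond. C8-O7 rises to a double bond, and C8 becomes a ketone carbon in `CN(C)C(=O)[C:8](=[O:7])C(F)(F)F`, with the trifluoromethyl group on one side and the amide carbonyl on the other. That ketone carbon has three partners, and the stereocentre is gone. C5-C6 rises to a double bond, and the other fragment leaves as ketene, `[CH2:5]=[C:6]=O`. The two hydrogens on C5 stay on C5, and the carbonyl oxygen on C6 has its double bond to C6 on both sides of the arrow. The dimethylamide group and the trifluoromethyl group stay on C8 from start to finish. One ring goes in and two open-chain molecules come out, with one saddle point between them.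

How high is that saddle point above the lactone?

No structure was relaxed in a solvent: each number there rests on single points at the gas-phase geometries and is set against the gas phase; energies are electronic, at B3LYP-D3(BJ)/def2-SVP, the barrier counted from the minimum at the reactant end of the path; 0.5 kcal/mol or less counts as about the same. For this ring opening the calculation arrives at a barrier of 52.3 kcal/mol in the gas phase. The conductor-like model lowers the barrier by 3.2 kcal/mol in acetonitrile and lowers it by 1.7 kcal/mol in toluene. SMD lowers the barrier by 2.6 kcal/mol in acetonitrile and lowers it by 1.0 kcal/mol in toluene. Between the conductor-like model and SMD the barrier differs most for toluene: by 0.7 kcal/mol, SMD's being the higher. By charge is meant the IAO charge. The labelled atoms are the four ring atoms of the lactone as drawn, C5, C6, O7 and C8, where C5-C8 and O7-C6 break while C5-C6 and C8-O7 each rise to a double bond. At the transition state the labelled atoms bear 0.51 e more charge, signs aside, than at the reactant end of the path. Of every 100 steps computed alike whose labelled atoms bear over 0.10 e more charge, signs aside, at the transition state, acetonitrile in the conductor-like model lowers the barrier in 64, leaves it about the same in 21 and raises it in 15: this step is one of the 64 with the lower barrier; in SMD acetonitrile lowers this step's barrier.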